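What exactly changes between the two molecules of this step, atom by atom?

Take the drawing from left to right: `COc1ccc(C2([S@H+:7][SiH2-:9])CC2)cc1>>COc1ccc(C2([S:7][SiH3:9])CC2)cc1`. As drawn, from left to right, this step is a shift of a hydrogen from sulfur to silicon in the Lewis adduct of a silylene with a single thiol molecule, the second half of the insertion into the S-H bond, computed in the gas phase.

Start with the left-hand molecule. One carbon of a three-membered carbon ring bears a para-methoxyphenyl group. That same carbon, which carries no hydrogen, is bonded to S7. S7 has three bonds, one each to that ring carbon, to Si9 and to H7, and it carries a formal positive charge. Si9 also has three bonds, one to S7 and one to each of its two hydrogens, and it carries a formal negative charge. The molecule as a whole is neutral, with its two opposite formal charges on neighbouring atoms. The drawing marks S7 as a stereocentre on the left; on the right that mark is absent.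

The right-hand side again holds a single neutral molecule, a sulfide with a silyl group on its sulfur. Si9-H7 is the new bond, and S7-H7 is gone. S7 now carries no formal charge. Si9 carries none either, and H7 is one of its three hydrogens.

The class is one in which one molecule becomes another; a single level serves throughout, B3LYP-D3(BJ)/def2-SVP in the gas phase, for geometries and harmonic frequencies too; both reaction energies are differences between the reactant and the product, each at its lowest located minimum, product side less reactant side. The correction of this step is +0.8 kcal/mol: its reaction energy is -43.6 kcal/mol in electronic energy and -42.8 kcal/mol with zero-point energy. Every vibration keeps some energy even at absolute zero, its zero-point energy, and the correction is the change of that energy; as many molecules leave as entered, and what changes is how stiff the vibrations are. Leaving the class aside and counting all 17,607 computed steps in which one molecule becomes another, none larger than 26 non-hydrogen atoms, the median correction is 0.0 kcal/mol, four in five from -0.9 kcal/mol to +1.9 kcal/mol; so the rule by the count of molecules reads, for a step of no known class: its electronic reaction energy unchanged, with 1.9 kcal/mol as the margin. Taken by itself, this class has 141 counted steps with a median correction of +0.8 kcal/mol, and +0.7 kcal/mol to +1.0 kcal/mol holds four in five; the step told here stands inside that range. Knowing the class sharpens the estimate: add 0.8 kcal/mol to the electronic reaction energy of a further step to reach the one with zero-point energy, margin 0.2 kcal/mol (how far that range reaches from its median: at least four in five of the counted steps stay within that margin); it is the correction's spread that the margin measures: how accurate the reaction energy is at this level is another matter. Here the rule by the count of molecules leaves -43.6 kcal/mol as it stands, and the calculation gives -42.8 kcal/mol: a gap of 0.8 kcal/mol, inside that rule's margin of 1.9 kcal/mol. With the class's median, -43.6 kcal/mol plus 0.8 kcal/mol, the estimate for this step, -42.8 kcal/mol, meets the computed value to the tenth; of the two the class's rule lands nearer.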